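Which bonds change in the step `OC[c:8]1nc[cH:3][n:9][n:7]1.CC(C)(OC(F)(F)F)[C:2]#[CH:1]>>CC(C)(OC(F)(F)F)[c:2]1[c:8](CO)nc[cH:3][cH:1]1.[N:9]#[N:7]`, and what does its barrier come to?

The triazine `OC[c:8]1nc[cH:3][n:9][n:7]1` is a six-membered ring with three nitrogen atoms. Its C8 carries a hydroxymethyl group and is bonded to N7 and to the ring nitrogen that has no label. Its C3 carries one hydrogen and is bonded to N9 and to the unlabelled ring carbon. N7 and N9 are bonded to each other, and C8 and C3 stand opposite each other in the ring. The alkyne `[CH:1]#[C:2]C(C)(C)OC(F)(F)F` is terminal: C1 carries one hydrogen, and C2 carries a quaternary carbon that bears two methyl groups and a trifluoromethoxy group.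

As drawn, from left to right, this step is a Diels-Alder reaction of a triazine or pyridazine with an alkyne in which dinitrogen leaves in the same kinetic step. From the saddle point the path followed at this level leads down to the aromatic ring and dinitrogen and passes the bicyclic adduct's geometry without stopping at a minimum.

The two ends of the alkyne bridge the two opposite ring carbons. C8-C2 forms, joining the carbon with the hydroxymethyl group to the substituted end of the alkyne. C3-C1 forms, joining the ring carbon with its hydrogen to the terminal end. C8-N7 breaks and N9-C3 breaks; N7 and N9 leave the ring as dinitrogen `N#N`, bonded to each other by a triple bond. New in `CC(C)(OC(F)(F)F)[c:2]1[cH:1][cH:3]cn[c:8]1CO` is a pyridine ring in which C2 bears the quaternary carbon with its groups, C8 bears the hydroxymethyl group, C1 and C3 bear one hydrogen each, and C2-C1 is a ring bond.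

Harmonic frequencies, geometries and energies all come from B3LYP-D3(BJ)/def2-SVP, gas phase; both barriers are heights above the separated molecules; throughout this class two molecules meet at the saddle point. No vibration is ever at rest; what all of them keep at absolute zero is the zero-point energy, and its change enters the barrier. This step's barrier: 17.7 kcal/mol in electronic energy, 19.1 kcal/mol with zero-point energy; the correction is +1.4 kcal/mol. The median of the corrections over 296 counted steps of this class is +0.8 kcal/mol; between +0.5 kcal/mol and +1.1 kcal/mol lie four of five; the step told here lies over that range. The class's lesson for a further step: electronic barrier plus 0.8 kcal/mol for the barrier with zero-point energy; a margin of 0.3 kcal/mol covered at least four in five counted steps. The rule's answer for this step is 18.5 kcal/mol, the calculated barrier 19.1 kcal/mol; they part by 0.6 kcal/mol: outside the margin. On the same geometries the more reliable ωB97M-V/def2-TZVP gives this step an electronic barrier of 24.7 kcal/mol.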